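`O=[C:6]=[CH:9]Br.FC[CH:8]=[O:2]`

Bromine and one hydrogen sit on C9 of the ketene, and a fluoromethyl group and one hydrogen sit on C8 of the aldehyde, in the reaction as drawn: `O=[C:6]=[CH:9]Br.FC[CH:8]=[O:2]>>O=[C:6]1[C@H:9](Br)[C@@H:8](CF)[O:2]1`. The step drawn here, read from left to right, is a [2+2] cycloaddition of a ketene with a carbonyl compound to a beta-lactone.

One partner, `O=[C:6]=[CH:9]Br`, is bromoketene. Its central carbon C6 carries a doubly bonded oxygen on one side and is doubly bonded to C9 on the other, and it bears no hydrogen. C9, the terminal carbon, holds the bromine and the hydrogen. The other partner, `FC[CH:8]=[O:2]`, is fluoroacetaldehyde. Its carbonyl carbon C8 is doubly bonded to O2 and bears a hydrogen and a methylene carbon, and that methylene carbon carries the fluorine. Bromine therefore stands directly on a reacting carbon, while fluorine stands one carbon away from C8. Neither partner contains a ring, and neither carries a formal charge.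

Two bonds form between the partners. C9-C8 joins the terminal ketene carbon to the aldehyde carbon, and C6-O2 joins the central ketene carbon to the aldehyde oxygen. In the same step, C9-C6 drops to a single bond and C8-O2 drops to a single bond. The oxygen outside the reacting set remains doubly bonded to C6.

The product, `O=[C:6]1[C@H:9](Br)[C@@H:8](CF)[O:2]1`, contains a new ring of four atoms: C6, C9, C8 and O2. C6 is now a ring carbonyl carbon bonded to O2. C9 bears bromine and hydrogen, C8 bears the fluoromethyl group and hydrogen, and both are drawn with a defined configuration.

Barriers from the separated molecules, in electronic energy, in the gas phase, on geometries optimised at B3LYP-D3(BJ)/def2-SVP. From B3LYP-D3(BJ)/def2-SVP to B3LYP-D3(BJ)/def2-TZVP this step's barrier goes from 15.1 kcal/mol to 17.5 kcal/mol: by +2.4 kcal/mol. Among the 357 steps of its class computed alike the median move is +3.0 kcal/mol; between +2.2 kcal/mol and +4.1 kcal/mol lie eight of ten: this step lies inside that span. For a next step of this class computed alike: add the class's median to the barrier at B3LYP-D3(BJ)/def2-SVP and allow for 1.1 kcal/mol: so near the sum came to the barrier at B3LYP-D3(BJ)/def2-TZVP in eight of ten or more of these steps. For this step too the sum came within the allowance: 18.1 kcal/mol, 0.6 kcal/mol from its barrier at B3LYP-D3(BJ)/def2-TZVP.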